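Look at the drawing before anything else: `CC[N+:7](=[CH2:6])[O-:3].c1cc(C[C:9]#[CH:1])co1>>CC[N:7]1[CH2:6][CH:1]=[C:9](Cc2ccoc2)[O:3]1`. On the left you have the nitrone `CC[N+:7](=[CH2:6])[O-:3]`, with an ethyl group on N7, and its two reacting ends are C6 and O3. Beside it stands the alkyne `c1cc(C[C:9]#[CH:1])co1`. Its terminal carbon C1 carries a hydrogen, and its internal carbon C9 carries a methylene group, which bears a 3-furyl ring. Two bonds form, C6-C1 and O3-C9. The product ring has five atoms.

What is changed? Swap the 3-furyl ring for a fluorine and you have the fluoro member, with `[CH:1]#[C:9]CF` as its alkyne. Where does the change sit? Off the reacting atoms: the varied group stands on the methylene carbon next to C9, one saturated carbon away from the triple bond.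

What would you make of that from the structures alone? The forecaster reasoned that fluorine would withdraw electrons through the saturated carbon. It expected the unoccupied orbital of the alkyne to lie lower and to pair better with the filled orbital of the nitrone. The forecaster judged the furan ring to be cut off from the triple bond by the methylene carbon. The forecaster concluded that the fluoro member should have the lower barrier, by an amount that an inductive effect through one saturated carbon should give.

Here the level is ωB97M-V/def2-TZVP//B3LYP-D3(BJ)/def2-SVP in the gas phase, energies are told in electronic energy and a barrier is measured from the separated molecules, save where something else is named. The blind forecast that the fluoro member would have the lower barrier holds: the barrier in electronic energy above the separated molecules at ωB97M-V/def2-TZVP//B3LYP-D3(BJ)/def2-SVP in the gas phase for the fluoro member, 10.0 kcal/mol, is lower than that for the 3-furyl member, 11.3 kcal/mol. As for the size of the gap, the blind forecast of 2.0 kcal/mol for the gap by which the fluoro member would lie below the other, both barriers taken in electronic energy above the separated molecules at ωB97M-V/def2-TZVP//B3LYP-D3(BJ)/def2-SVP in the gas phase, came out 0.7 kcal/mol too large, which counts as a hit. In the calculation, going from the fluoro member to the 3-furyl member, the barrier in electronic energy above the separated molecules at ωB97M-V/def2-TZVP//B3LYP-D3(BJ)/def2-SVP in the gas phase of the 3-furyl member lies 1.3 kcal/mol above that of the fluoro member.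

Now open up the two transition states. First a word on terms: by bond order is meant the Wiberg bond order in the IAO basis, by charge the IAO charge, at B3LYP-D3(BJ)/def2-SVP. The transition state is early in both members. What about the two new bonds, C6-C1 and O3-C9? The two members are about the same in the mean share of their change in bond order that the two forming bonds have made, the charge on C6, the charge on O3, the charge on C1 and the synchronicity, all at the transition state. Which reacting atom stands next to the changed carbon? It is C9, and the charge on C9 at the transition state of the fluoro member, 0.00 e, is more negative than that at the transition state of the 3-furyl member, 0.03 e.

Where does the step end? The reaction energy in electronic energy between the separate, relaxed molecules of the two sides at ωB97M-V/def2-TZVP//B3LYP-D3(BJ)/def2-SVP in the gas phase for the fluoro member, -52.9 kcal/mol, and that for the 3-furyl member, -52.4 kcal/mol, are about the same. And the two barriers at the level of the geometries? The barrier in electronic energy above the separated molecules at B3LYP-D3(BJ)/def2-SVP in the gas phase for the fluoro member, 5.3 kcal/mol, and that for the 3-furyl member, 5.8 kcal/mol, are about the same.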